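`FC(F)[CH2:9][OH:8].C/[N:3]=[CH:1]/c1cccc(C#N)c1>>FC(F)[CH:9]=[O:8].C[NH:3][CH2:1]c1cccc(C#N)c1`

`FC(F)[CH2:9][OH:8].C/[N:3]=[CH:1]/C1OCCO1>>FC(F)[CH:9]=[O:8].C[NH:3][CH2:1]C1OCCO1`

Each of the two reactions drawn here, read from left to right, is an uncatalysed transfer of two hydrogens from an alcohol to an imine.

The single change between the two structures is the group on C1 of the imine: a 3-cyanophenyl group in the 3-cyanophenyl member and a 1,3-dioxolan-2-yl group in the 1,3-dioxolan-2-yl member. The 3-cyanophenyl group is a benzene ring with a cyano group meta to its point of attachment. The 1,3-dioxolan-2-yl group is a saturated five-membered ring of three carbons and two oxygens, attached through the carbon that lies between the two oxygens. In both members, C1 is double bonded to N3 and carries one hydrogen, and N3 carries a methyl group. The alcohol is the same in both members: O8 carries H8, and C9 carries H9, a second hydrogen and a difluoromethyl group. Two bonds form, H9-C1 and H8-N3, and two break, H9-C9 and O8-H8. C9-O8 rises to a double bond, and C1-N3 drops to a single bond. The changed group sits directly on C1, an atom that gains the bond to the former H9, and one bond away from N3. The products are an aldehyde, difluoroacetaldehyde, with C9 as its carbonyl carbon, and a secondary amine in which N3 carries the former H8 and the methyl group, and C1 carries the former H9 and the changed group.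

Electronic energy and the level B3LYP-D3(BJ)/def2-SVP apply to every barrier here; no lower barrier is named where the two lie within 1.0 kcal/mol; for either member a barrier is the height above the separated molecules; the geometries come from the gas phase for both media. The barriers in the gas phase are 19.2 kcal/mol for the 3-cyanophenyl member and 15.2 kcal/mol for the 1,3-dioxolan-2-yl member; between the two lies a gap of 4.0 kcal/mol, the 1,3-dioxolan-2-yl member being the lower. The 3-cyanophenyl member's barrier stands at 19.7 kcal/mol and the 1,3-dioxolan-2-yl member's at 17.0 kcal/mol in a conductor-like polarizable continuum model of acetonitrile; between the two lies a gap of 2.7 kcal/mol, the 1,3-dioxolan-2-yl member being the lower. From the gas phase to the conductor-like model of acetonitrile the 3-cyanophenyl member's barrier moves by +0.5 kcal/mol and the 1,3-dioxolan-2-yl member's by +1.8 kcal/mol; taken as the 1,3-dioxolan-2-yl member's barrier less the 3-cyanophenyl member's, the gap is -4.0 kcal/mol in the gas phase and -2.7 kcal/mol in the conductor-like model of acetonitrile, a move of 1.3 kcal/mol. With 192 pairs of 189 reactions of this class counted, the sizes of the moves have these medians: 1.3 kcal/mol for a barrier, 0.3 kcal/mol for a gap; for eight of ten gaps the move is 0.7 kcal/mol or less; 103 of the pairs have a gap that is called in the gas phase: in the conductor-like model of acetonitrile the order is kept in 79 of these, turned round in none and too close to call in 24; the class's count takes in this pair too. Should a further pair of this class come up, what the gap is in the gas phase serves as the estimate in the conductor-like model of acetonitrile, and eight of ten stay within 0.7 kcal/mol of that; a barrier by itself moves by 1.3 kcal/mol in the median, at least twice as far as a gap (0.3 kcal/mol); none of these numbers says how accurate the continuum model is. This pair's gap moves by 1.3 kcal/mol, beyond the allowance of 0.7 kcal/mol; the order of the two holds, with the 1,3-dioxolan-2-yl member the lower in the gas phase as in the conductor-like model of acetonitrile.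

How often such an estimate holds was counted on some computed cases of the class; for further cases it may hold less often.

On the same geometries the more reliable ωB97M-V/def2-TZVP gives gas-phase barriers of 30.4 kcal/mol for the 3-cyanophenyl member and 28.1 kcal/mol for the 1,3-dioxolan-2-yl member. In acetonitrile, by the same solvent shifts as above, they become 30.9 kcal/mol for the 3-cyanophenyl member and 29.9 kcal/mol for the 1,3-dioxolan-2-yl member, so there the two barriers are too close to rank.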